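What can I read off this step from its drawing alone, and which atoms should I watch?

Begin with the groups that sit on the reacting atoms in the drawing: `C[N-:1][N+:5]#[C:7]C(F)(F)F.C1C[C:9](=[O:6])CCO1>>C[N:1]1[N:5]=[C:7](C(F)(F)F)[O:6][C:9]12CCOCC2`. As drawn, from left to right, this step is a 1,3-dipolar cycloaddition of a nitrile imine to a carbonyl group.

The left side holds two separate molecules. One of them, `C[N-:1][N+:5]#[C:7]C(F)(F)F`, is an open chain. A methyl group sits on N1, which bears a formal negative charge. N5 is bonded to N1 and bears a formal positive charge, and a triple bond joins it to C7. C7 carries a trifluoromethyl group.

The other molecule, `[O:6]=[C:9]1CCOCC1`, is a six-membered ring of five carbons and one oxygen. C9 is its carbonyl carbon, double-bonded to O6. A methylene group stands on each side of C9, and a further methylene group on each side links these to the ring oxygen.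

The right side is a single molecule, `C[N:1]1[N:5]=[C:7](C(F)(F)F)[O:6][C:9]12CCOCC2`. Two bonds are new there: C7-O6 and N1-C9. C7-N5 drops to a double bond, and O6-C9 drops to a single bond. The formal charges on N1 and N5 are gone on this side, where N1 has three single bonds: to its methyl group, to N5 and to C9. The new ring has five members, namely N1, N5, C7, O6 and C9. C9 belongs to this ring and to the old six-membered ring, and it is the one atom that the two rings share.

One set of geometries, optimised at B3LYP-D3(BJ)/def2-SVP, serves both levels; each reaction energy is taken between the separate, relaxed molecules of the two sides; the comparison is of electronic energies in the gas phase. For this step the calculation gives a reaction energy of -56.4 kcal/mol at M06-2X/def2-TZVP and of -58.4 kcal/mol at ωB97M-V/def2-TZVP; the shift is -2.0 kcal/mol. Over 67 counted steps of this class, the shift has its median at -2.0 kcal/mol; -2.9 kcal/mol to -1.3 kcal/mol holds eight of ten; among those counted, this step lies inside that span. For a further step of this class, the reaction energy at ωB97M-V/def2-TZVP is estimated as the one at M06-2X/def2-TZVP less 2.0 kcal/mol, with a margin of 0.9 kcal/mol, that span's farthest reach from its median; that margin is on the change of level alone. On this step -56.4 kcal/mol less 2.0 kcal/mol gives -58.4 kcal/mol, which is the value computed at ωB97M-V/def2-TZVP to the tenth.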